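`COC(=O)[C:8]1(C(=O)OC)[CH2:2][N:4]1c1ccccc1`

From the drawing: C8 carries two methyl ester groups, N4 carries a phenyl group, and C2 is a plain methylene carbon with two hydrogens. The step as drawn: `COC(=O)[C:8]1(C(=O)OC)[CH2:2][N:4]1c1ccccc1>>COC(=O)[C-:8](C(=O)OC)[N+:4](c1ccccc1)=[CH2:2]`. As drawn, from left to right, this step is a ring opening of an aziridine to an azomethine ylide.

The reactant, `COC(=O)[C:8]1(C(=O)OC)[CH2:2][N:4]1c1ccccc1`, is a neutral molecule built on a ring of three atoms, C2, N4 and C8, joined by three single bonds. C8 has two ring bonds and two bonds to the carbonyl carbons of the ester groups, so it bears no hydrogen. The two ester groups are identical, and each ends in a methoxy group. N4 has three bonds to carbon: two in the ring and one to the phenyl ring. C2 has two ring bonds and its two hydrogens. No atom in the drawn reactant has a formal charge.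

Reactant and product hold the same atoms, and one species gives one species. C8-C2 breaks: this is the ring bond that joins the two carbons. N4-C2 rises to a double bond. The nitrogen-carbon bond between N4 and C8 is drawn single on both sides of the arrow. The bonds inside the ester groups and the phenyl ring also stay as drawn.

What is new in the product, `[CH2:2]=[N+:4](c1ccccc1)[C-:8](C(=O)OC)C(=O)OC`, is an open chain in place of the ring, with C2 now a methylene end double-bonded to N4. N4 bears a formal positive charge and keeps its phenyl group, while C8 bears a formal negative charge and keeps its two ester groups.

Counted from the reactant at its lowest located minimum: electronic energies, gas phase, geometries from B3LYP-D3(BJ)/def2-SVP throughout. The barrier of this step: 28.1 kcal/mol at B3LYP-D3(BJ)/def2-SVP; 27.7 kcal/mol at B3LYP-D3(BJ)/def2-TZVP; the move, -0.4 kcal/mol. The 57 steps of its class computed alike show +0.6 kcal/mol in the median for that change, eight of ten between 0.0 kcal/mol and +0.6 kcal/mol: this step lies under the lower end of that span. Add the class's median to a barrier at B3LYP-D3(BJ)/def2-SVP: in eight of ten or more of these steps the sum lay within 0.6 kcal/mol of the barrier at B3LYP-D3(BJ)/def2-TZVP; on a next step of the class allow for as much. Held against this step: the sum, 28.7 kcal/mol, lies 1.0 kcal/mol from the barrier at B3LYP-D3(BJ)/def2-TZVP, 27.7 kcal/mol: outside the allowance.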